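Drawn as `[CH:3]#[N+:4][NH-:2].O=[N+]([O-])c1ccc([C:6]#[CH:1])cc1>>O=[N+]([O-])c1ccc(-[c:6]2[nH:2][n:4][cH:3][cH:1]2)cc1`, the step has to make two bonds, C3-C1 and N2-C6, and it has to break none outright.

The step drawn here, read from left to right, is a 1,3-dipolar cycloaddition of a nitrile imine to an alkyne.

What does the nitrogen partner bring? `[CH:3]#[N+:4][NH-:2]` is a chain of three heavy atoms: C3, N4 and N2. C3 carries one hydrogen and is joined to N4 by a triple bond. N4 carries no hydrogen and bears a formal positive charge. N2, joined to N4 by a single bond, carries one hydrogen and a formal negative charge.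

What does the alkyne bring? `[CH:1]#[C:6]c1ccc([N+](=O)[O-])cc1` has a carbon-carbon triple bond, C1-C6, at one end of a benzene ring. C1 is the terminal carbon and carries one hydrogen. C6 is attached to the benzene ring, and a nitro group stands para to that attachment.

Which end meets which? C3, the carbon end of the chain, bonds to C1, the alkyne carbon with the hydrogen. N2, the nitrogen end of the chain, bonds to C6, the alkyne carbon with the benzene ring. At the saddle point the reacting atoms form a ring of five atoms.

What is new in the product, `O=[N+]([O-])c1ccc(-[c:6]2[cH:1][cH:3][n:4][nH:2]2)cc1`? It has a five-membered pyrazole ring, closed by the new bonds C3-C1 and N2-C6. C3 and C1 each bear a hydrogen, N2 bears its hydrogen, N4 bears none, and C6 bears the nitrophenyl group. The formal charges on N4 and N2 are gone.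

Gas phase, electronic energies, barriers from the separated molecules; the geometries come from B3LYP-D3(BJ)/def2-SVP.

This step's barrier is 8.7 kcal/mol at M06-2X/def2-TZVP and 7.7 kcal/mol at ωB97M-V/def2-TZVP: it moves by -1.0 kcal/mol.

The class's own record, 103 steps computed alike: a median move of -1.5 kcal/mol, eight of ten from -2.1 kcal/mol to -1.1 kcal/mol: this step lies over the upper end of that span.

Add the class's median to a barrier at M06-2X/def2-TZVP: in eight of ten or more of these steps the sum lay within 0.6 kcal/mol of the barrier at ωB97M-V/def2-TZVP; on a next step of the class allow for as much.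

On this step itself 8.7 kcal/mol with the median added gives 7.2 kcal/mol, 0.5 kcal/mol from the 7.7 kcal/mol at ωB97M-V/def2-TZVP: within that allowance.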